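`CC/[CH:1]=[N+:4](/C)[CH2-:5].CO/[CH:3]=[CH:2]/C>>CC[C@@H:1]1[N:4](C)[CH2:5][C@@H:3](OC)[C@@H:2]1C`

`C[N+:4](=[CH2:1])[CH2-:5].CO/[CH:3]=[CH:2]/C>>CO[C@H:3]1[CH2:5][N:4](C)[CH2:1][C@@H:2]1C`

The two reactions drawn here belong to one class: read from left to right, each is a 1,3-dipolar cycloaddition of an azomethine ylide to an alkene.

The alkene is the same in both reactions: the double bond is C2-C3, with a methoxy group on C3 and a methyl group on C2. The ylide has the same three-atom core in both, C1, N4 and C5. N4 carries a methyl group and a formal plus charge. It is double-bonded to C1 and single-bonded to C5, a methylene end with a formal minus charge.

In the ethyl member and the hydrogen member alike, two bonds form: C1-C2 and C5-C3. No bond breaks outright. C1-N4 drops to a single bond, and so does C2-C3.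

The one change is on C1. In the ethyl member that carbon bears an ethyl group and a hydrogen; in the hydrogen member it bears two hydrogens. The ethyl group therefore stands directly on a reacting atom, one end of the new bond C1-C2.

Each product is a saturated five-membered ring, a pyrrolidine, made up of N4, C1, C2, C3 and C5. It has a methyl group on N4, a methyl group on C2 and a methoxy group on C3. In the ethyl member's product, C1 also bears the ethyl group; in the hydrogen member's product, C1 is a plain methylene.

The two barriers have the same kind of zero: the separated molecules; the geometries come from B3LYP-D3(BJ)/def2-SVP for both levels; the numbers compared are electronic energies in the gas phase; gaps of 1.0 kcal/mol or less are left uncalled.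

The ethyl member's barrier stands at 7.9 kcal/mol and the hydrogen member's at 3.2 kcal/mol at M06-2X/def2-TZVP: the two lie 4.7 kcal/mol apart, and the hydrogen member has the lower barrier.

The barriers at ωB97M-V/def2-TZVP are 7.4 kcal/mol for the ethyl member and 3.0 kcal/mol for the hydrogen member; between the two lies a gap of 4.4 kcal/mol, the hydrogen member being the lower.

With the change of level the ethyl member's barrier moves by -0.5 kcal/mol and the hydrogen member's by -0.2 kcal/mol; taken as the hydrogen member's barrier less the ethyl member's, the gap is -4.7 kcal/mol at M06-2X/def2-TZVP and -4.4 kcal/mol at ωB97M-V/def2-TZVP, a move of 0.3 kcal/mol.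

Among 128 counted pairs that 141 reactions of the class form, a barrier's move has a median size of 0.2 kcal/mol, a gap's move one of 0.2 kcal/mol, and eight of ten gaps move by no more than 0.4 kcal/mol; of the 89 pairs whose gap is called at M06-2X/def2-TZVP, the order at ωB97M-V/def2-TZVP is the same in 85, the reverse in none and too close to call in 4; the count takes in this pair too.

As for a further pair of this class, the gap at ωB97M-V/def2-TZVP is usually found within 0.4 kcal/mol of the gap at M06-2X/def2-TZVP; a single barrier moves no further here than a gap: 0.2 kcal/mol in the median against 0.2 kcal/mol; none of these numbers says how accurate either level is.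

The gap of this pair moves by 0.3 kcal/mol, which lies within the 0.4 kcal/mol that covers eight cases of ten; the pair's order holds: the hydrogen member has the lower barrier at M06-2X/def2-TZVP and at ωB97M-V/def2-TZVP.

How often such an estimate holds was counted on some computed cases of the class; for further cases it may hold less often.

The members are compared by their exo transition states, and the endo ones are left out. Endo and exo go by the alkene's methyl group here, and not by its ether group.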